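Task: follow the step `COC(=O)[C:9](/[CH:1]=[N:7]/CC(C)C)=[N+:5]=[N-:3]>>COC(=O)[c:9]1[cH:1][n:7](CC(C)C)[n:3][n:5]1` along its path from the reactant end to the product end and state how high its barrier is.

One bond has to be made, N7-N3, and none has to be broken outright. N7 is the imine nitrogen, doubly bonded to C1 and carrying the isobutyl group. N3 is the terminal nitrogen of the diazo unit, formally negative and joined to the formally positive N5, which in turn is joined to C9. C9 carries the ester group and is joined by a single bond to C1, which bears one hydrogen. The atoms N7, C1, C9, N5 and N3 thus form an open chain, so joining its two ends, N7 and N3, closes a ring. For the bonds along this chain, charges are IAO charges and bond orders are Wiberg bond orders in the IAO basis.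

The product has a five-membered ring that carries the ester group and the isobutyl group. In that ring N3 stands between N5 and N7, N7 between N3 and C1, and C1 between N7 and C9. Drawn with localised bonds, N7-C1 and C9-N5 drop to single bonds in the ring and C1-C9 gains double-bond character. The isobutyl group stays on N7 and the ester group stays on C9. As drawn, from left to right, this step is a ring closure of an alpha-diazoimine to a 1,2,3-triazole.

Along the path the bonds change in one stage. The energies that come next need a convention: barriers are counted from the minimum at the reactant end of the path; unless something else is named they are given in electronic energy, in the gas phase, at B3LYP-D3(BJ)/def2-SVP.

The bond to watch along the path is N7-N3: at 25% of the stretch of the path in which the bonds change the electronic energy at B3LYP-D3(BJ)/def2-SVP in the gas phase is 6.9 kcal/mol above the minimum at the reactant end of the path, with N7-N3 at 2.37 Å (bond order 0.24).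

Where does the transition state lie? The transition state lies at 34% of the stretch of the path in which the bonds change.

How high is the barrier? The calculation gives a 7.0 kcal/mol barrier in electronic energy above the minimum at the reactant end of the path at B3LYP-D3(BJ)/def2-SVP in the gas phase. Beside it stands a 9.4 kcal/mol barrier in electronic energy above the minimum at the reactant end of the path at ωB97M-V/def2-TZVP//B3LYP-D3(BJ)/def2-SVP in the gas phase.

How far has the bond change come at the transition state? Judged by how far the bond change has come at the transition state, 22% (under 40% early, over 60% late), the transition state is early; the per cent of the stretch says where it lies on the way, which is another measure.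

Turning to N7-N3 once more, at 51% of the stretch of the path in which the bonds change the electronic energy at B3LYP-D3(BJ)/def2-SVP in the gas phase is 6.3 kcal/mol above the minimum at the reactant end of the path, with N7-N3 at 2.05 Å (bond order 0.48). At 51% of that stretch the path is not yet at its end: the energy there lies 24.6 kcal/mol above the minimum at the product end of the path. The whole step has a reaction energy in electronic energy between the minima at the two ends of the path at B3LYP-D3(BJ)/def2-SVP in the gas phase that comes to -18.3 kcal/mol.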